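`CO[C:4](/[CH:6]=[N:3]/C)=[N+:9]=[N-:2]>>CO[c:4]1[cH:6][n:3](C)[n:2][n:9]1`

`C/[N:3]=[CH:6]/[CH:4]=[N+:9]=[N-:2]>>C[n:3]1[cH:6][cH:4][n:9][n:2]1`

The two reactions shown share their class: either one, taken from left to right as drawn, is a ring closure of an alpha-diazoimine to a 1,2,3-triazole.

The single change between the two structures is the group on C4: a methoxy group in the methoxy member, a hydrogen atom in the hydrogen member. On the left-hand side of each reaction stands an open chain: N3, bearing a methyl group, is doubly bonded to C6, C6 is singly bonded to C4, and C4 carries the diazo unit of N9 and N2, with a formal positive charge on N9 and a formal negative charge on N2. On the right-hand side stands a five-membered ring of C4, C6, N3, N2 and N9, free of formal charges. The new bond is N3-N2, which closes the ring; no bond between two atoms is lost. N3-C6 and C4-N9 drop to single bonds, and C6-C4 rises to a double bond. On each side the changed group sits on C4, one end of C6-C4, and C6 and N9 stand between C4 and the new bond.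

In the solvent model no structure is relaxed again: reactants and products stand as optimised in the gas phase; a reaction energy is, for both members, the difference between the reactant and the product, each at its lowest located minimum, left-hand side subtracted from right-hand side; lower means more negative or less positive, and a lower member is named only where the two differ by more than 1.0 kcal/mol; the reaction energies compared are electronic ones, from the single level B3LYP-D3(BJ)/def2-SVP. In the gas phase the reaction energy of the methoxy member is -32.5 kcal/mol and that of the hydrogen member -22.2 kcal/mol; the methoxy member's reaction energy is the lower of the two, by 10.3 kcal/mol. For the reaction energy in a conductor-like polarizable continuum model of acetonitrile the calculation returns -35.7 kcal/mol for the methoxy member and -26.6 kcal/mol for the hydrogen member, so that the methoxy member lies 9.1 kcal/mol lower. The difference, the hydrogen member's reaction energy less the methoxy member's, is itself a reaction energy: that of a formal exchange, the hydrogen member's reaction run forwards and the methoxy member's run backwards. From the gas phase to the conductor-like model of acetonitrile, -3.2 kcal/mol is the shift of the methoxy member's reaction energy and -4.4 kcal/mol that of the hydrogen member's; the difference between the two changes by 1.2 kcal/mol, from +10.3 kcal/mol to +9.1 kcal/mol. Within the class (31 counted pairs from 31 reactions), signs aside, the median is 4.4 kcal/mol for a reaction energy's shift and 0.9 kcal/mol for a difference's change, and 1.6 kcal/mol bounds the change in eight pairs out of ten; ranking is possible in the gas phase for 23 pairs: in the conductor-like model of acetonitrile the ranking comes out the same in 21, opposite in none, too close to call in 2; this pair is part of that count. Looking ahead to the next pair of this class, take the difference in the conductor-like model of acetonitrile to be its value in the gas phase: within 1.6 kcal/mol of that value eight times out of ten; the lower member stays the lower in 21 of 23 pairs that can be ranked; for a single reaction energy the median shift is 4.4 kcal/mol, two times the difference's 0.9 kcal/mol or more; whether the continuum model is right in itself, these counts do not say. This pair's own difference changes by 1.2 kcal/mol between the two settings, within the rule's 1.6 kcal/mol; the ranking is the same both times: the methoxy member lies lower in the gas phase and in the conductor-like model of acetonitrile.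

How often such an estimate holds was counted on some computed cases of the class; for further cases it may hold less often.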